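Bonds to make and break in `N#CC[N:6]=[N+:2]=[N-:3].C[C:7](C)=[CH:9]C=O>>C[C:7]1(C)[N:6](CC#N)[N:2]=[N:3][C@H:9]1C=O`: N6-C7 and N3-C9 form, and no bond breaks outright. As drawn, from left to right, this step is a 1,3-dipolar cycloaddition of an azide to an alkene.

Start with the left-hand molecule, `N#CC[N:6]=[N+:2]=[N-:3]`. A chain of three nitrogens, N6, N2 and N3, is attached through N6 to a methylene carbon, and that methylene carbon also carries a cyano group. N6 is therefore the substituted end of the azide, and N3 is the bare end. As drawn, N6-N2 and N2-N3 are both double bonds, with a formal plus charge on N2 and a formal minus charge on N3. The molecule is neutral overall.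

The partner, `C[C:7](C)=[CH:9]C=O`, is an aldehyde whose carbonyl carbon is attached to a carbon-carbon double bond. That double bond is C7-C9. C7 carries two methyl groups and no hydrogen. C9 carries one hydrogen and the aldehyde group.

The pairing as drawn: N6, the end with the cyanomethyl group, bonds to C7, the carbon with the two methyl groups. N3, the bare end, bonds to C9, the carbon with the aldehyde group. N6-N2 drops to a single bond. C7-C9 drops to a single bond. N2-N3 is drawn as a double bond on both sides of the arrow.

The product, `C[C:7]1(C)[C@H:9](C=O)[N:3]=[N:2][N:6]1CC#N`, is one neutral molecule with a new five-membered ring, made of N6, N2, N3, C9 and C7, and it has no formal charges. C9 is now a stereocentre, drawn with one configuration. The cyano group and the aldehyde group are drawn intact on both sides.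

Counted from the separated molecules; in this class two molecules meet at the saddle point; all at B3LYP-D3(BJ)/def2-SVP in the gas phase, the geometries and harmonic frequencies too. The energy that vibrations keep at absolute zero, the zero-point energy, differs between starting point and saddle point: that difference is added. This reaction's barrier: 11.7 kcal/mol in electronic energy, 12.8 kcal/mol with zero-point energy; the correction is +1.1 kcal/mol. 470 reactions of the class are counted: their median correction is +1.1 kcal/mol, and four of five run from +0.9 kcal/mol to +1.4 kcal/mol. Adding 1.1 kcal/mol to the electronic barrier of each of these reactions gave the one with zero-point energy to within 0.3 kcal/mol in at least four cases in five: the margin to keep. For this reaction the sum is 12.8 kcal/mol, the computed barrier 12.8 kcal/mol: a gap of 0.0 kcal/mol, inside the margin.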